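The reaction under discussion joins a nitrile oxide to a cyclopropene: `Clc1ccccc1[C:5]#[N+:8][O-:2].C[C:7]1=[CH:3]C1>>C[C@@:7]12C[C@@H:3]1[C:5](c1ccccc1Cl)=[N:8][O:2]2`. In the left-hand molecule the carbon C5 carries an ortho-chlorophenyl group and is triply bonded to N8, which bears a formal positive charge and is linked to O2, which bears a formal negative charge. The chlorine stands on the ring position next to the carbon that holds C5. The second molecule is a three-membered ring with one double bond and one methylene carbon. That double bond joins C7, which carries a methyl group, to C3, which carries one hydrogen. The two alkene carbons therefore differ, and so do the two ends of the chain of C5, N8 and O2, so two pairings of the ends can be written. The product as drawn shows the pairing taken here: C5 is bonded to C3, the carbon with the hydrogen, and O2 is bonded to C7, the carbon with the methyl group. Two bonds form, C5-C3 and O2-C7, in the same step. C5-N8 drops to a double bond, and C3-C7 drops to a single bond. The methylene carbon stays attached to both C3 and C7. The three-membered ring thus survives in the product. The formal charges of the left-hand molecule are gone there, and C3 and C7 are stereocentres as drawn. At the saddle point the reacting atoms form a ring of five atoms, three from the nitrile oxide and two from the cyclopropene. The drawn structures settle which atoms end up joined and leave the height of the barrier open.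

Energies are electronic, at B3LYP-D3(BJ)/def2-SVP; the barrier is counted from the complex of the two partners; each number in a solvent rests on single points at the gas-phase geometries and is set against the gas phase; 0.5 kcal/mol or less counts as about the same. For this addition the calculation finds a barrier of 12.5 kcal/mol in the gas phase. The conductor-like model raises the barrier by 0.5 kcal/mol in acetonitrile and raises it by 0.3 kcal/mol in toluene: both count as about the same as in the gas phase. SMD raises the barrier by 0.6 kcal/mol in acetonitrile and raises it by 0.5 kcal/mol in toluene: the second counts as about the same as in the gas phase. The conductor-like model and SMD lie within 0.5 kcal/mol of each other in the barrier, for each solvent. Charges are IAO charges. Of the labelled atoms, C5, N8 and O2 are the carbon, nitrogen and oxygen of the nitrile oxide, C3 and C7 are the two alkene carbons of the cyclopropene, and as drawn C5-C3 and O2-C7 form at them, C5-N8 drops to a double bond and C3-C7 drops to a single bond. Signs aside, the labelled atoms bear about as much charge at the transition state as at the reactant end of the path. In every 100 steps computed alike whose labelled atoms bear about as much charge, signs aside, at the transition state, acetonitrile in the conductor-like model lowers the barrier in 51, raises it in 16 and leaves it about the same in 33: this step belongs to the 33 with about the same barrier; in SMD acetonitrile raises this step's barrier.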